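Four rings make up `N#Cc1ccc(N2CC[CH2:4][c:1]3c2cc[cH:7][c:6]3-[c:9]2[c:3]([CH3:2])no[c:10]2[CH3:5])cc1C(F)(F)F`. A benzene ring bearing a cyano group and, beside it, a trifluoromethyl group is attached to the nitrogen of a six-membered ring, and that nitrogen ring shares an edge with a second benzene ring. This fused pair carries, at C6, the fourth ring, a five-membered isoxazole with its nitrogen and oxygen adjacent, attached through C9. OrbMol v2 (a neural network potential) gave the coordinates and energies.

The single bond C9-C6 is the only link between the isoxazole and the fused pair, and this discussion concerns rotation about it. The ring bearing the cyano group stands apart from that bond, at the far end of the fused pair. The motion is a biaryl-type turn through the plane. Next to the axis, C3 bears a methyl group, C10 bears a methyl group, C1 belongs to a fused ring and C7 bears a hydrogen.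

The drawing leaves several matters open. Which atoms face each other when the two rings pass through a common plane? How far does the twist travel on either side of that passage? Do the bond C9-C6 and the angle at C9 respond? Which hydrogens come nearest on each edge, and at what distance? What does the passage cost in energy, and does the turn end where it began?

The saddle point settles the first of these. At the saddle point C3 faces C7 and C10 faces C1. A second flat form, C3 beside C1, was left out. The account below follows that single route through its three points. The twist about C9-C6 passes from about 60° before the turn to 10° in the transition structure and to about 70° after the turn. The torsion C3-C9-C6-C1 measures 165° in the transition structure. The frame around the turning bond is followed through the same points. C9-C6 is 1.48 Å before the turn, 1.50 Å at the saddle point and 1.48 Å after the turn. Before the turn the angle C3-C9-C6 is 128°, at the saddle point 124°, after the turn 128°.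

At the saddle point, methyl hydrogens meet a ring hydrogen on the one edge and a hydrogen of the methylene group attached to C1 on the other. On the edge where C3 faces C7, the closest contact at the saddle point is H2···H7 at 1.96 Å. On the edge where C10 faces C1, the closest contact at the saddle point is H5···H4 at 1.96 Å. The potential imitates ωB97M-V in def2-TZVPD. The energies are taken at the same three points. Energies are gas-phase electronic energy, counted from the first minimum, unless noted. The turn passes over a saddle point 16.9 kcal/mol above the start in electronic energy and carries a free energy barrier of 19.7 kcal/mol at 298 K (Grimme's treatment of low modes). The path started from a single starting conformer. The end minus the start is 0.6 kcal/mol in electronic energy, too little to call one the lower. In free energy at 298 K the end lies at 0.4 kcal/mol against the start.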